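`CC1(N)N[C:1](C)(C)[C:8]1=O.[CH4:9]`

The ring of atoms in which the bonds change holds four atoms at the saddle point, C1, H9, C9 and C8, and the step as drawn is `CC1(N)N[C:1](C)(C)[C:8]1=O.[CH4:9]>>CC(N)(N[CH:1](C)C)[C:8](=O)[CH3:9]`. Sorted by what happens to the bonds, this step stands with steps that start from two molecules, from a public data set, recomputed at one level, in which likewise a carbon-carbon bond forms, a carbon-hydrogen bond forms, a carbon-carbon bond breaks and a carbon-hydrogen bond breaks. Of a structure only the changing bonds, and which of them have an atom in common, decide on membership; 10 non-hydrogen atoms is the largest member's size.

One partner is a cyclic ketone, `C[C:1]1(C)NC(C)(N)[C:8]1=O`, built on a four-membered ring of three carbons and one nitrogen. The other partner is methane, `[CH4:9]`, whose carbon C9 bears H9 and three further hydrogens. Each of the two molecules is neutral as drawn. In the ketone, C8 is the carbonyl carbon, and it is bonded to C1 and to the remaining ring carbon, which bears a methyl group and an amino group. C1 bears two methyl groups and is bonded to the ring nitrogen, and that nitrogen, which carries one hydrogen, links C1 to the carbon with the amino group. C1 and C8 are therefore neighbours in the ring, and the bond between them is a bond between two carbons, one of them carbonyl and one of them attached to nitrogen. In this step C9-H9 breaks and C1-C8 breaks, while C1-H9 forms and C9-C8 forms. The product, `[CH3:9][C:8](=O)C(C)(N)N[CH:1](C)C`, is an open chain: C1 now bears the former H9 beside its two methyl groups and the nitrogen, which makes an isopropyl group on that nitrogen, and C8 now bears C9 as a new methyl group, which makes a methyl ketone.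

B3LYP-D3(BJ)/def2-SVP for energies, geometries and harmonic frequencies alike, ideal gases at 298.15 K and 1 atm each; in this class two molecules meet at the saddle point, and barriers count from the separated molecules. To the electronic barrier are added the changes in zero-point energy and thermal enthalpy and the entropy term, which is minus the temperature times the change in entropy. In free energy the barrier of this step reads 83.4 kcal/mol, in electronic energy 75.2 kcal/mol: they differ by the correction, +8.2 kcal/mol. At the saddle point the two partners travel and tumble as one body; the free motion that is lost shows in the entropy term, +10.1 kcal/mol by itself. +9.8 kcal/mol is the median correction over 85 of the class's steps, and +8.4 kcal/mol to +11.1 kcal/mol holds four in five of them; the step told here lies under that range. The rule to carry over: electronic barrier plus 9.8 kcal/mol gives the barrier in free energy, within 1.4 kcal/mol for at least four in five counted steps. On this step the rule predicts 85.0 kcal/mol, the calculation finds 83.4 kcal/mol, 1.6 kcal/mol away, outside the margin.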